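`C[C@@:5]1(C2OCCO2)[CH2:7][O:4][C:8]1=O`

On C5 of the reactant in `C[C@@:5]1(C2OCCO2)[CH2:7][O:4][C:8]1=O>>C[C:5](C1OCCO1)=[CH2:7].O=[C:8]=[O:4]` sit a methyl group and a dioxolane ring, the latter joined through its acetal carbon, the one carbon of that ring that bears both ring oxygens. As drawn, from left to right, this step is a loss of carbon dioxide from a beta-lactone ([2+2] cycloreversion to an alkene). The other two neighbours of C5 are members of the four-membered ring: the methylene carbon C7 and the carbonyl carbon C8. C5 thus carries four different groups and is the one stereocentre of the reactant, with its configuration drawn. The four-membered ring of `C[C@@:5]1(C2OCCO2)[CH2:7][O:4][C:8]1=O` runs from C5 through C7, O4 and C8 back to C5, and it holds three carbons and one oxygen. C7 bears two hydrogens and is bonded to the ring oxygen O4. O4 and C8, with the exocyclic carbonyl oxygen on C8, form the ester group inside the ring. C7 and C8 carry no carbon substituent outside the ring. Two bonds of the four-membered ring break: C5-C8, between the quaternary carbon and the carbonyl carbon, and C7-O4, between the methylene carbon and the ring oxygen. These two bonds stand on opposite sides of the ring. C5-C7 rises to a double bond, and O4-C8 rises to a double bond. Two molecules result. In `O=[C:8]=[O:4]`, C8 now bears two double bonds to oxygen, one of them to O4. In the alkene `[CH2:7]=[C:5](C)C1OCCO1`, the new double bond joins C7, now a terminal methylene, to C5, which has three neighbours and has lost its stereocentre. The methyl group and the dioxolane ring stand on C5 in the alkene, bonded as in the reactant. Electronic energies in the gas phase, barriers from the reactant at its lowest located minimum; both levels on geometries from B3LYP-D3(BJ)/def2-SVP. The barrier of this step: 46.4 kcal/mol at M06-2X/def2-TZVP; 45.3 kcal/mol at ωB97M-V/def2-TZVP; the move, -1.1 kcal/mol. For that change the class's median is -0.6 kcal/mol over 166 steps computed alike; eight of ten lie between -1.2 kcal/mol and 0.0 kcal/mol; this step lies inside that span. Add the class's median to a barrier at M06-2X/def2-TZVP: in eight of ten or more of these steps the sum lay within 0.6 kcal/mol of the barrier at ωB97M-V/def2-TZVP; on a next step of the class allow for as much. This step's own sum, 45.8 kcal/mol, misses its barrier at ωB97M-V/def2-TZVP by 0.5 kcal/mol: within the allowance.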